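In `O[NH:1][CH3:2].C[C:7](O)=[O:8]>>C[C:7](O)([O:8][CH3:2])[NH:1]O` the bonds that have to be made are N1-C7 and C2-O8, and the one that has to be broken is C2-N1. Its class: steps of two public data sets, computed anew, in which bonds between the same elements form, break and change their order in the same pattern.

Two neutral molecules stand on the left, neither with a ring. One is a hydroxylamine with a methyl group on nitrogen: N1 carries a hydroxyl group, one hydrogen and the methyl carbon C2, and C2 carries three hydrogens besides N1. The other is acetic acid: its carbonyl carbon C7 carries a methyl group, a hydroxyl group and the carbonyl oxygen O8, which is joined to C7 by a double bond.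

The reacting atoms are four, in two bonded pairs: N1 and C2 in the one molecule, C7 and O8 in the other. The step exchanges partners between these pairs. C2-N1 breaks, C2-O8 forms, N1-C7 forms, and C7-O8 drops to a single bond. At the saddle point N1, C2, O8 and C7 form a ring of four atoms. As drawn, the hydroxyl group on N1 stays on N1, the hydroxyl and methyl groups on C7 stay on C7, and the hydrogen on N1 stays in place, so no bond to hydrogen changes. The two reactants give a single product, with nothing split off. New in it are a methoxy group, made of O8 and C2, and a carbon C7 with four single bonds, which now bears nitrogen and two oxygens besides its methyl group.

Electronic energies in the gas phase, barriers from the separated molecules; both levels on geometries from B3LYP-D3(BJ)/def2-SVP. 70.5 kcal/mol at B3LYP/def2-SVP, 65.1 kcal/mol at B3LYP-D3(BJ)/def2-SVP: this step's barrier moves by -5.4 kcal/mol between the two. The 121 steps of its class computed alike show -5.4 kcal/mol in the median for that change, eight of ten between -7.3 kcal/mol and -4.1 kcal/mol: this step lies inside that span. What to allow for on a next step of this class computed alike: 1.9 kcal/mol around the barrier at B3LYP/def2-SVP with the class's median added, as in eight of ten or more of these steps. On this step itself 70.5 kcal/mol with the median added gives 65.1 kcal/mol, 0.0 kcal/mol from the 65.1 kcal/mol at B3LYP-D3(BJ)/def2-SVP: within that allowance; with nothing added the two barriers lie 5.4 kcal/mol apart; this step is itself among the 121 steps counted.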